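`[Rh+2:3]<-1<-2<-3<-4(<-[c]5(C)[c]1(C)[c]4([c-]2([c]35C)C)C)([O:4]C(=[O:1])C(C)(C)C)<-[n:5]1ccc(cc1-c1[cH:6]c2CCCCn2n1)C`

Look first at the organic partner: a pyridine ring with a methyl group, joined at the carbon beside N5 to a pyrazole that carries a fused saturated ring, and you will find it held on rhodium Rh3 through N5. Here is the step: `[Rh+2:3]<-1<-2<-3<-4(<-[c]5(C)[c]1(C)[c]4([c-]2([c]35C)C)C)([O:4]C(=[O:1])C(C)(C)C)<-[n:5]1ccc(cc1-c1[cH:6]c2CCCCn2n1)C>>[Rh+2:3]<-1<-2<-3<-45(<-[c]6([c-]4([c]1(C)[c]2(C)[c]36C)C)C)(<-[O:4]=C(C(C)(C)C)[OH:1])<-[n:5]1ccc(C)cc1-c1nn2c([c:6]51)CCCC2`

The step is a carbon-hydrogen cleavage at rhodium in which a bound carboxylate takes the hydrogen. What sits on the metal? The ligands of Rh3 at the start include pentamethylcyclopentadienyl and pivalate. Which bonds change? As drawn, Rh3-C6 and H6-O1 form, and C6-H6 breaks. What of C6 and the metal? The drawing leaves it out, but at the start C6 is in contact with Rh3. The complex holds a single positive charge in all, with no counterion. Both energies and geometries rest on OrbMol v2, which is a neural network potential.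

A blind forecast came first, and it saw the structures, the kind of step and a remark on the starting form, and no number. The forecaster saw pivalate held through O4 alone, beside N5 and the electron-rich methylated ring, with O1 free as an internal base, and took the contact at C6 for a preorganised side-on hold, with the cost of opening a chelate already paid. C6, on an electron-rich pyrazole, seemed nucleophilic and ready to attach to the cationic metal. The tertiary butyl group was judged to make the carboxylate slightly more basic and, pointing away from the reacting centre, to add little strain. The forming metal ring looked well suited to this geometry, the forecaster reasoned, although the methylated ring and the fused saturated ring beside C6 were taken to impose some twisting. The forecaster settled on a concerted proton shuttle with a moderate barrier. At the transition state the metal-carbon bond was pictured as almost formed, the C6-H6 bond as clearly stretched, and the proton as roughly midway but still nearer carbon than O1.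

What did the calculation find for the forming bond? Rh3-C6 moves from 2.45 Å through 2.18 Å at the saddle to 2.05 Å. For Rh3-C6 in the transition structure the guess came to 2.22 Å, 0.04 Å too long. Where does the hydrogen go? At the start C6-H6 is 1.08 Å, at the transition state 1.34 Å. The forecast of 1.34 Å for C6-H6 at the transition state met the computed value. H6-O1 runs from 1.28 Å at the transition state to 0.99 Å at the end, and at the saddle point the angle C6-H6-O1 comes to 175°. The guess that the proton would still be nearer carbon at the transition state did not hold: it lies slightly nearer O1. And the two donors already on the metal? Rh3-O4 is 2.09 Å at the saddle, against 2.05 Å at the start and 2.17 Å at the end. At the transition state Rh3-N5 stands at 2.12 Å; it is 2.13 Å at the start and 2.13 Å at the end. How do the angles at the metal read? At the transition state the angle O4-Rh3-C6 comes to 97°, and at the saddle point the angle N5-Rh3-C6 is 78°, at the end 78°.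

Now you reach the energies. OrbMol v2 was fitted to ωB97M-V/def2-TZVPD, and a small network trained at this level on similar steps corrected its electronic energies. The barrier is counted from the form with one free carboxylate arm, not from the chelate. Counting starts at the first minimum, in gas-phase electronic energy. The step climbs over a barrier that comes to 11.2 kcal/mol. The barrier is that of one initial conformer. How did the forecast fare on the height? The guess for the barrier, 14.0 kcal/mol, ended up 2.8 kcal/mol too high. And the balance of the whole step? End minus start is 0.4 kcal/mol, too little to call one the lower. What stays outside these figures? Zero-point energy is missing from the electronic energies, while a hydrogen moves in this step. Just this step of the cycle was computed.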